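Let us put the step on the board: `FC(F)(F)/[N:2]=[CH:5]/[C:8]1=[C:3]([CH3:9])CCC1>>FC(F)(F)[NH:2]/[CH:5]=[C:8]1/CCC[C:3]1=[CH2:9]`.

One bond has to break and one has to form: H9-C9 breaks, and H9-N2 forms. We then read along the chain of atoms C9, C3, C8, C5, N2. C9-C3 rises to a double bond, C3-C8 drops to a single bond, C8-C5 rises to a double bond, and C5-N2 drops to a single bond. The five-membered carbon ring carries C3 and C8 on both sides of the arrow, and the trifluoromethyl group stays on N2. The step drawn here, read from left to right, is a [1,5] sigmatropic shift of hydrogen from a methyl group, cis to the imine carbon and facing the lone pair of nitrogen, to the nitrogen of a 1-azadiene, giving a dienamine.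

We locate the saddle point and the minima on both sides at B3LYP-D3(BJ)/def2-SVP, and every other level we have is a single point on those geometries. That leaves us with some open questions. How high is this saddle point at the level that supplied the geometries? What number does each of the other levels put on it? How far does each of those numbers stand from the geometry's own level?

Unless something else is named, barriers are counted from the reactant at its lowest located minimum and given in electronic energy, in the gas phase, at B3LYP-D3(BJ)/def2-SVP. We begin at home, where the calculation gives a barrier of 30.2 kcal/mol in electronic energy above the reactant at its lowest located minimum at B3LYP-D3(BJ)/def2-SVP in the gas phase. Beneath that entry we write a barrier of 35.2 kcal/mol in electronic energy above the reactant at its lowest located minimum at B3LYP/6-31G(d)//B3LYP-D3(BJ)/def2-SVP in the gas phase. Our next functional brings a barrier of 28.5 kcal/mol in electronic energy above the reactant at its lowest located minimum at PBE0-D3(BJ)/def2-SVP//B3LYP-D3(BJ)/def2-SVP in the gas phase. Moving along the board, we come to a barrier of 35.3 kcal/mol in electronic energy above the reactant at its lowest located minimum at M06-2X/6-31G(d)//B3LYP-D3(BJ)/def2-SVP in the gas phase. The second basis set for that name gives a barrier of 33.7 kcal/mol in electronic energy above the reactant at its lowest located minimum at M06-2X/6-311+G(d,p)//B3LYP-D3(BJ)/def2-SVP in the gas phase. Our last entry is a barrier of 33.7 kcal/mol in electronic energy above the reactant at its lowest located minimum at ωB97X-D/6-311+G(d,p)//B3LYP-D3(BJ)/def2-SVP in the gas phase.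

Now we turn to the two ends of the path, taking the levels in the same order. The calculation has a reaction energy that comes to 7.1 kcal/mol in electronic energy between the reactant and the product, each at its lowest located minimum at B3LYP-D3(BJ)/def2-SVP in the gas phase, and beside it a reaction energy that comes to 12.0 kcal/mol in electronic energy between the reactant and the product, each at its lowest located minimum at B3LYP/6-31G(d)//B3LYP-D3(BJ)/def2-SVP in the gas phase. The next pair on the board is a reaction energy that comes to 6.9 kcal/mol in electronic energy between the reactant and the product, each at its lowest located minimum at PBE0-D3(BJ)/def2-SVP//B3LYP-D3(BJ)/def2-SVP in the gas phase, and a reaction energy that comes to 9.8 kcal/mol in electronic energy between the reactant and the product, each at its lowest located minimum at M06-2X/6-31G(d)//B3LYP-D3(BJ)/def2-SVP in the gas phase. We close this column with a reaction energy that comes to 7.1 kcal/mol in electronic energy between the reactant and the product, each at its lowest located minimum at M06-2X/6-311+G(d,p)//B3LYP-D3(BJ)/def2-SVP in the gas phase, and a reaction energy that comes to 7.8 kcal/mol in electronic energy between the reactant and the product, each at its lowest located minimum at ωB97X-D/6-311+G(d,p)//B3LYP-D3(BJ)/def2-SVP in the gas phase.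

That brings us back to the saddle point, and to the distance of each level from home. In electronic energy in the gas phase, the change from B3LYP-D3(BJ)/def2-SVP to B3LYP/6-31G(d)//B3LYP-D3(BJ)/def2-SVP raises the barrier, counted from the reactant at its lowest located minimum, by 5.0 kcal/mol. For our next entry, in electronic energy in the gas phase, the change from B3LYP-D3(BJ)/def2-SVP to PBE0-D3(BJ)/def2-SVP//B3LYP-D3(BJ)/def2-SVP lowers the barrier, counted from the reactant at its lowest located minimum, by 1.7 kcal/mol. Taking up the next name on our list, in electronic energy in the gas phase, the change from B3LYP-D3(BJ)/def2-SVP to M06-2X/6-31G(d)//B3LYP-D3(BJ)/def2-SVP raises the barrier, counted from the reactant at its lowest located minimum, by 5.1 kcal/mol. With its second basis set, in electronic energy in the gas phase, the change from B3LYP-D3(BJ)/def2-SVP to M06-2X/6-311+G(d,p)//B3LYP-D3(BJ)/def2-SVP raises the barrier, counted from the reactant at its lowest located minimum, by 3.5 kcal/mol. And for the last entry on the board, in electronic energy in the gas phase, the change from B3LYP-D3(BJ)/def2-SVP to ωB97X-D/6-311+G(d,p)//B3LYP-D3(BJ)/def2-SVP raises the barrier, counted from the reactant at its lowest located minimum, by 3.5 kcal/mol.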